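In `COC(=O)[C:1](/[CH:8]=[N:3]/c1ccc(OC)cc1)=[N+:6]=[N-:5]>>COC(=O)[c:1]1[cH:8][n:3](-c2ccc(OC)cc2)[n:5][n:6]1` the bond to be made is N3-N5, and the bonds that remain in place while their drawn order changes are N3-C8, C8-C1 and C1-N6. The step drawn here, read from left to right, is a ring closure of an alpha-diazoimine to a 1,2,3-triazole.

The reactant is an open chain of five reacting atoms, which run N5, N6, C1, C8 and N3 in that order. The diazo group stands on C1: this carbon is double-bonded to N6, which carries the formal positive charge, and N6 is double-bonded to the terminal N5, which carries the formal negative charge. Besides N6, C1 bears the methyl ester group, bound through its carbonyl carbon, and C8. C8 carries one hydrogen, is single-bonded to C1 and double-bonded to N3. N3 is the imine nitrogen and bears the para-methoxyphenyl group, bound through a ring carbon. The two ends of the chain are N3 and N5, and in the reactant they are unbonded.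

N3-N5 closes a five-membered ring of C1, C8, N3, N5 and N6. In a Kekulé drawing of that ring, N3-C8 and C1-N6 drop to single bonds and C8-C1 rises to a double bond. The formal charges of the diazo group are absent from the drawn product. Nothing is broken in the drawing: every pair of atoms bonded in the reactant stays bonded in the product. In the new ring N3 bears the para-methoxyphenyl group, C8 its hydrogen and C1 the methyl ester group, while N5 and N6 carry no substituent.

Barriers from the reactant at its lowest located minimum, in electronic energy, in the gas phase, on geometries optimised at B3LYP-D3(BJ)/def2-SVP. From B3LYP-D3(BJ)/def2-SVP to ωB97M-V/def2-TZVP this step's barrier goes from 6.8 kcal/mol to 9.5 kcal/mol: by +2.7 kcal/mol. For that change the class's median is +1.9 kcal/mol over 64 steps computed alike; eight of ten lie between +0.4 kcal/mol and +2.6 kcal/mol; this step lies over the upper end of that span. In eight of ten or more of these steps the class's median, added to the barrier at B3LYP-D3(BJ)/def2-SVP, gave the barrier at ωB97M-V/def2-TZVP to within 1.5 kcal/mol: on a next step of the class computed alike allow for that much. On this step itself 6.8 kcal/mol with the median added gives 8.7 kcal/mol, 0.8 kcal/mol from the 9.5 kcal/mol at ωB97M-V/def2-TZVP: within that allowance.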